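The bonds at stake in `COC(=O)[CH:1]=[N+:2]=[N-:7].C[C:4](C)=[N:9]CC#N>>COC(=O)[C@H:1]1[N:2]=[N:7][N:9](CC#N)[C:4]1(C)C` are C1-C4 and N7-N9, which form, while C1-N2 drops to a single bond and C4-N9 drops to a single bond. The step drawn here, read from left to right, is a 1,3-dipolar cycloaddition of a diazo compound to an imine. Partner A is `COC(=O)[CH:1]=[N+:2]=[N-:7]`, which bears C1, N2 and N7, and partner B is `C[C:4](C)=[N:9]CC#N`, which bears C4 and N9. Around the reacting atoms, C1 carries the ester group and one hydrogen, C4 carries two methyl groups, and N9 carries a methylene group that ends in the cyano group. In the product, C1, N2, N7, N9 and C4 make up a ring of five atoms. Does an intermediate lie between the two sides? In the calculation, the path runs in one stage. How long are the two new bonds at the saddle point? The optimised structure has C1-C4 at 2.08 Å and N7-N9 at 2.08 Å at the transition state, on the way to C1-C4 at 1.56 Å at the product end of the path and N7-N9 at 1.36 Å. Equal lengths leave open how far each bond has come, and that question calls for bond orders. Here, bond orders are Wiberg bond orders in the IAO basis and charges are IAO charges, at B3LYP-D3(BJ)/def2-SVP. Which of the two new bonds has come further? At the transition state, C1-C4 is further along than N7-N9. In terms of progress, C1-C4 stands at 49% of its change in bond order at the transition state, and N7-N9 stands at 33% of its change in bond order. The two forming bonds show a synchronicity of 0.81 at the transition state, and the saddle point is central. What remains at that point of the bonds of the starting molecules? The same structure has a bond order of 1.13 for C1-N2 at the transition state, a bond order of 1.41 for C4-N9 and a bond order of 2.33 for N2-N7. Which partner gives electrons on the way to the saddle point? Partner A has given up 0.10 e of charge at the transition state, and partner B has taken up 0.10 e of charge at the transition state. How high is the climb to this structure? For the energies, unless something else is named, an energy here is an electronic energy at ωB97M-V/def2-TZVP on geometries from B3LYP-D3(BJ)/def2-SVP in the gas phase, and a barrier is counted from the separated molecules. The calculation finds a 23.4 kcal/mol barrier in electronic energy above the separated molecules at ωB97M-V/def2-TZVP//B3LYP-D3(BJ)/def2-SVP in the gas phase. Where does the step end? The ring product closes the path with a -18.9 kcal/mol reaction energy in electronic energy between the separate, relaxed molecules of the two sides at ωB97M-V/def2-TZVP//B3LYP-D3(BJ)/def2-SVP in the gas phase.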